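Two bonds have to be made in `C[C:7]#[N+:4][CH2-:8].CCS[CH:5]=[CH2:1]>>CCS[C@@H:5]1[CH2:8][N:4]=[C:7](C)[CH2:1]1`: C7-C1 and C8-C5. None has to be broken outright, and C1-C5 drops to a single bond in the same step. On the left stands a nitrile ylide, `[CH2-:8][N+:4]#[C:7]C`: a chain of C7, N4 and C8, with a methyl group on C7, a triple bond drawn from C7 to N4, the formal positive charge on N4 and the formal negative charge on the methylene carbon C8. Its partner is ethyl vinyl sulfide, `[CH2:1]=[CH:5]SCC`, whose double bond runs between C5, which carries the sulfur and its ethyl group, and the terminal methylene carbon C1. The new bonds join the two ends of the chain to the two ends of that double bond. Two pairings of those ends can be drawn. The product `CCS[C@@H:5]1[CH2:8][N:4]=[C:7](C)[CH2:1]1` carries the one in which C7, the carbon with the methyl group, is joined to the terminal C1, and the methylene carbon C8 is joined to the sulfur-bearing C5. That product is a five-membered ring of four carbons and one nitrogen. Going round it, one meets C5, C8, N4, C7 and C1, and then C5 again. N4 stands between C8 and C7 and is drawn with a double bond to C7, which keeps its methyl group. The sulfur stays outside the ring, on C5, which now holds one hydrogen and is a stereocentre. The product is drawn with no formal charges, and it holds every atom of both partners. What the drawings leave open is the height of the barrier to this ring closure.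

Energies are electronic, at B3LYP-D3(BJ)/def2-SVP; the barrier is counted from the complex of the two partners; each number in a solvent rests on single points at the gas-phase geometries and is set against the gas phase; 0.5 kcal/mol or less counts as about the same. For this step the calculation finds a barrier of 6.4 kcal/mol in the gas phase. In the conductor-like model acetonitrile raises the barrier by 0.6 kcal/mol and toluene raises it by 0.3 kcal/mol: the second counts as about the same as in the gas phase. In SMD acetonitrile raises the barrier by 1.2 kcal/mol and toluene raises it by 0.5 kcal/mol: the second counts as about the same as in the gas phase. For acetonitrile SMD leaves the barrier 0.6 kcal/mol above the conductor-like model's, the larger of the two gaps between the models. By charge is meant the IAO charge. The labelled atoms are C7, N4 and C8, the chain of the ylide, and C5 and C1, the two carbons of the double bond of the sulfide; at them C7-C1 and C8-C5 form and C1-C5 drops to a single bond. Signs aside, the labelled atoms bear about as much charge at the transition state as at the reactant end of the path: within 0.10 e. Of every 100 of the 8,461 steps computed alike whose labelled atoms bear about as much charge, signs aside, at the transition state, within 0.10 e, acetonitrile in the conductor-like model lowers the barrier in 54, leaves it about the same in 33 and raises it in 13: this step is one of the 13 with the higher barrier; in SMD acetonitrile raises this step's barrier.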